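We begin with what the forecaster has in front of it: the structures, the two bonds that change, the level and the medium. It has no number from the calculation. Here is the step as it goes on the board: `c1(cc2cc[nH]c2cc1)NS(=O)(c1n2CCSc2n[c:9]1[Cl:2])=O.C[NH:6]C>>[c:9]1([NH+:6](C)C)c(S(=O)(=O)Nc2cc3cc[nH]c3cc2)n2CCSc2n1.[Cl-:2]`. The step is an attack of a neutral amine on a chlorine-bearing heteroaryl carbon. Let us read the drawing together. On the left, C9 belongs to a five-membered ring with two nitrogens and carries Cl2, and its ring neighbour carries the sulfonamide group. N6 carries two methyl groups and one hydrogen. On the right, N6 is bonded to C9 and bears a formal positive charge, and Cl2 stands alone as chloride with a formal negative charge. So C9-N6 forms and C9-Cl2 breaks.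

Now we follow the forecaster's reasoning. The forecaster reasoned that the ring would be a poor electrophile. It reasoned that the ring nitrogen and the thioether sulfur should donate further density into an imidazole that it judged electron-rich. The forecaster expected the sulfonyl group and the adjacent ring nitrogen to give some help with the incoming charge, but it judged neither to be as strong as a well-placed nitro group. The forecaster expected an ammonium ion paired with chloride, and it reasoned that such a separation of charge should be costly in the gas phase. The forecaster concluded that the step should be expensive. The forecaster expected the nitrogen to arrive as chloride departs, and it thought an addition intermediate unlikely. It reasoned that the transition state should be late because the separation of charge would be paid for mainly as chloride departs. The forecaster expected C9-N6 to be well formed there and close to its final length. It expected C9-Cl2 to be stretched well beyond its normal length, with chloride substantially ionized.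

Now we put the calculation on the board. For the energies we agree that energies are gas-phase electronic energy, measured from the two partners' complex. Energies and coordinates were computed with OrbMol v2 (a neural network potential). The calculation shows a barrier that comes to 21.6 kcal/mol. The blind forecast of 42.0 kcal/mol for the barrier turned out 20.4 kcal/mol too high. For the whole step we then write down a reaction energy of -23.3 kcal/mol between the two end minima, the products staying together as an ion pair. The barrier is counted from a single arrangement and conformer of the partners, and a lower one may exist.

Now the saddle point itself, with one more agreement on terms: GFN2-xTB provided the Wiberg bond orders and the charges. We ask the two partners about charge. The dimethylamine has given up electron density at the transition state, and the substrate has taken up electron density at the saddle point.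

Then the forming bond. We write down C9-N6 measuring 1.45 Å at the path's product end. Beside it go a C9-N6 bond order of 0.46 in the transition structure and C9-N6 measuring 1.83 Å at the transition state. The guess of 1.70 Å for C9-N6 was 0.13 Å too short.

Then the breaking bond. Here our reference is C9-Cl2 measuring 1.71 Å at the reactant end. Under it we write a C9-Cl2 bond order of 0.86 in the transition structure and C9-Cl2 measuring 1.84 Å in the transition structure. The forecast of 2.35 Å for C9-Cl2 lay 0.51 Å too long. The potential aims to copy ωB97M-V in def2-TZVPD. To match DFT on similar steps, the energy of the saddle point was lowered by three tenths of a kcal/mol.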